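For the reaction `C/[N+:6]([CH2-:3])=[CH:5]\C#N.CO[C:8](C)=[CH2:9]>>CO[C@:8]1(C)[C@H:5](C#N)[N:6](C)[CH2:3][CH2:9]1`, which bonds change between which atoms, and what does the barrier say for a next step of its class?

On the left, C5 carries one hydrogen and a cyano group, and a double bond joins it to N6. N6 also carries a methyl group and the methylene carbon C3, and the drawing puts a formal positive charge on N6 and a formal negative charge on C3. In the second molecule, C8 carries a methoxy group and a methyl group, and a double bond joins it to C9, a methylene end with two hydrogens.

As drawn, from left to right, this step is a 1,3-dipolar cycloaddition of an azomethine ylide to an alkene.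

The ylide offers its two carbon ends, C3 and C5, with N6 between them, and the alkene offers C8 and C9. Two bonds form in this step. C5-C8 forms between the carbon with the cyano group and the carbon with the methoxy and methyl groups. C3-C9 forms between the two methylene carbons, each of which carries two hydrogens. C8-C9 drops to a single bond, and so does C5-N6.

The product has a new five-membered ring of C3, N6, C5, C8 and C9, and it carries no formal charges. C5 now bears its hydrogen and cyano group beside N6 and C8, and C8 bears its methoxy and methyl groups beside C5 and C9. C5 and C8 are the two stereocentres drawn in the product.

Barriers from the separated molecules, in electronic energy, in the gas phase, on geometries optimised at B3LYP-D3(BJ)/def2-SVP. This step's barrier is 3.6 kcal/mol at B3LYP-D3(BJ)/def2-SVP and 8.1 kcal/mol at ωB97M-V/def2-TZVP: it moves by +4.5 kcal/mol. Over 61 steps of the class, computed alike, that change has a median of +3.5 kcal/mol; its middle eight tenths run from +2.9 kcal/mol to +4.7 kcal/mol: this step lies inside that span. In eight of ten or more of these steps the class's median, added to the barrier at B3LYP-D3(BJ)/def2-SVP, gave the barrier at ωB97M-V/def2-TZVP to within 1.2 kcal/mol: on a next step of the class computed alike allow for that much. This step's own sum, 7.1 kcal/mol, misses its barrier at ωB97M-V/def2-TZVP by 1.0 kcal/mol: within the allowance.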